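Question: in the step `C[CH2:8][CH:7](N)[C:1](=O)O>>C/[CH:8]=[CH:7]\N.O=[CH:1]O`, which of the bonds C1-H8, C8-H8 and C7-C1 have to be made and which broken? The bonds that change in this step: a carbon-hydrogen bond forms, a carbon-carbon bond breaks, a carbon-hydrogen bond breaks and a carbon-carbon single bond becomes a double bond; the members of its class, steps that start from one molecule, drawn from two public data sets and recomputed here, share this pattern. The sorting looks at the changing bonds and at which of them share an atom, at nothing beyond in the molecule; the members hold up to 10 non-hydrogen atoms.

The reactant is an amino acid, a chain of four carbons with no formal charge on any atom. C1 is the carbon of the carboxylic acid group, with a carbonyl oxygen and a hydroxyl group. C7, bonded to it, bears the amino group and one hydrogen. C8, the neighbour of C7 along the chain, bears a methyl group and two hydrogens, one of which is H8. C1-H8 forms, joining H8 to the carboxylic acid carbon. C8-H8 breaks, and C7-C1 breaks, parting that carbon from the chain. C1 and C8 are both bonded to C7 and have no bond to each other, so H8 is transferred between two atoms that flank C7. At the saddle point the reacting atoms C1, C7, C8 and H8 form a ring of four atoms. The products are two molecules. In formic acid, C1 bears the former H8 where it bore C7. In the aminopropene, C7-C8 rises to a double bond, C7 now bears the amino group and one hydrogen, C8 the methyl group and one hydrogen, and the drawing puts those two groups cis.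

Both barriers count from the minimum at the reactant end of the path, at B3LYP-D3(BJ)/def2-SVP, with geometries and harmonic frequencies of that level, as an ideal gas at 298.15 K and 1 atm; in this class one molecule passes through the saddle point. Three terms lead from the electronic barrier to the free energy of activation: zero-point energy, thermal enthalpy, and minus the temperature times the entropy, each as a change. This step has an electronic barrier of 93.4 kcal/mol; in free energy it stands at 90.5 kcal/mol: a correction of -2.9 kcal/mol. 270 steps of the class are counted: their median correction is -3.1 kcal/mol, and four of five run from -6.1 kcal/mol to -2.0 kcal/mol; this step's correction lies inside that range. With 3.1 kcal/mol taken off, the electronic barrier met the barrier in free energy within 3.0 kcal/mol in at least four of five counted steps; the same serves for a further step of the class. What the median correction gives here, 90.3 kcal/mol, misses the computed 90.5 kcal/mol by 0.2 kcal/mol: inside the margin.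

How often such an estimate holds was counted on some computed cases of the class; for further cases it may hold less often.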